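The forecaster could see the structures, the list of bonds that change, the level of theory and the medium; it could see no number from the calculation. The step is `[H]/N=[C:1](\[C:5](N)=N/[H])[CH2:8][CH:7]=O>>N=[C:1]=[CH2:8].[H]/N=[C:5](/N)[CH:7]=O`. Reading the labels: C1 carries an imine nitrogen and is joined to C5 and C8. C5 carries an amino nitrogen and a second imine nitrogen. C8 is the methylene between C1 and the aldehyde carbon C7. Comparing the two sides, C5-C1 breaks, C8-C7 breaks, C5-C7 forms as the new bond, and C8-C1 rises to a double bond. The four reacting atoms C1, C8, C7 and C5 form a ring at the transition state.

The forecaster reasoned that a thermal exchange of sigma bonds across four centres would be electronically awkward. It argued that the orbital phases would line up poorly for a smooth passage, so the barrier should stand well above that of an ordinary pericyclic shift. It expected the nitrogen lone pairs at C5 and the carbonyl oxygen on C7 to soften the cost somewhat. The forecaster thought that a nearly square arrangement and the need to stretch two bonds at once would keep the barrier in the range of a slow unimolecular fragmentation. For the geometry, the forecaster expected C5-C1 to be stretched well beyond a normal single bond. It expected C5-C7 to be longer still, since carbon-carbon bonds to a carbonyl carbon should form late and the aldehyde carbon would have to pyramidalise. The forecaster reasoned that the products would be neither strongly favoured nor strongly disfavoured, so the saddle should sit near the middle of the path.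

Now the calculation. Energies are given in electronic energy at ωB97M-V/def2-TZVP//B3LYP-D3(BJ)/def2-SVP in the gas phase, unless something else is named, and a barrier is counted from the minimum at the reactant end of the path. The path runs in one stage. The step comes with a reaction energy of 24.1 kcal/mol in electronic energy between the minima at the two ends of the path at ωB97M-V/def2-TZVP//B3LYP-D3(BJ)/def2-SVP in the gas phase. At this level, the products lie further uphill than the forecaster expected. For the climb itself, the calculation arrives at a barrier in electronic energy above the minimum at the reactant end of the path at ωB97M-V/def2-TZVP//B3LYP-D3(BJ)/def2-SVP in the gas phase that comes to 79.9 kcal/mol. The blind forecast of 55.0 kcal/mol for the barrier in electronic energy above the minimum at the reactant end of the path at ωB97M-V/def2-TZVP//B3LYP-D3(BJ)/def2-SVP in the gas phase came out 24.9 kcal/mol too low.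

On to the geometry. The migrating carbon starts out with C5-C1 measuring 1.52 Å at the reactant end of the path, and the saddle point has C5-C1 measuring 2.22 Å at the transition state. The forecast of 2.05 Å for C5-C1 came out 0.17 Å too short. On the other side of the migrating carbon, the path ends with C5-C7 measuring 1.52 Å at the product end of the path, and the saddle point shows C5-C7 measuring 1.86 Å at the transition state. The forecast of 2.15 Å for C5-C7 came out 0.29 Å too long. The remaining bond to break has C8-C7 measuring 1.52 Å at the reactant end of the path and C8-C7 measuring 1.61 Å at the transition state.

The motion across the saddle comes next, with a single imaginary frequency of 686i cm-1. Of the stretching of the three forming and breaking bonds in the imaginary mode, C5-C7 makes up 47%, and of the stretching of the three forming and breaking bonds in the imaginary mode, C5-C1 makes up 45%.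

Now the bond orders. The charges are IAO charges and the bond orders are of Wiberg's kind, in the IAO basis, at B3LYP-D3(BJ)/def2-SVP. The optimised saddle has a C5-C7 bond order of 0.53 at the transition state, a C5-C1 bond order of 0.22 and a C8-C7 bond order of 0.81. The fourth changing bond has a C8-C1 bond order of 1.12. Put as progress, C5-C7 has covered 56% of the way to its product bond order, and C5-C1 has covered 77% of the way to its product bond order. C8-C7 has covered 18% of the way to its product bond order. As for the sequence, along the path C5-C7 changes before C8-C7, and along the path C5-C1 changes before C8-C7.

Where does the saddle stand along the path? The three forming and breaking bonds have made 50% of their change in bond order on average at the transition state, with a synchronicity of 0.68 at the transition state. The blind forecast that the transition state would be central holds: this is a central transition state.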